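Start with what you can read off the drawing, and look at the groups on the reacting atoms: `C1COC([C:1]#[N+:8][S-:7])O1.FC(F)(F)[C:6]#[CH:3]>>FC(F)(F)[c:6]1[s:7][n:8][c:1](C2OCCO2)[cH:3]1`. The step drawn here, read from left to right, is a 1,3-dipolar cycloaddition of a nitrile sulfide to an alkyne. What is the first molecule? It is the nitrile sulfide `[S-:7][N+:8]#[C:1]C1OCCO1`, a chain of C1, N8 and S7, with a triple bond between C1 and N8, a formal plus charge on N8 and a formal minus charge on S7. What sits on C1? A carbon that bears two oxygens and a hydrogen, and a two-carbon bridge links those oxygens into a five-membered ring. The second molecule is the alkyne `[CH:3]#[C:6]C(F)(F)F`, with a triple bond between C3 and C6. C6 carries the trifluoromethyl group, and C3 carries one hydrogen. On the other side stands one molecule, `FC(F)(F)[c:6]1[cH:3][c:1](C2OCCO2)[n:8][s:7]1`, a five-membered ring of S7, N8, C1, C3 and C6. Which end of the alkyne meets which end of the nitrile sulfide? C1-C3 forms, joining the hydrogen-bearing carbon to C1, and S7-C6 forms, joining the carbon with the trifluoromethyl group to sulfur. And which bonds are gone? None of the labelled pairs comes apart: C1-N8 and C3-C6, each triple on the reactant side, are ring bonds on the product side.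

One set of geometries, optimised at B3LYP-D3(BJ)/def2-SVP, serves both levels; all energies are electronic energies in the gas phase; reaction energies are differences between the separate, relaxed molecules of the two sides. This step's reaction energy reads -89.1 kcal/mol at B3LYP-D3(BJ)/def2-SVP and -94.7 kcal/mol at ωB97M-V/def2-TZVP: the reaction energy shifts by -5.6 kcal/mol. Among the 396 steps counted for this class, the median shift is -6.5 kcal/mol, with eight of ten between -8.3 kcal/mol and -4.7 kcal/mol; this step is among those counted and lies inside that span. Given a further step of the class, the estimate of the reaction energy at ωB97M-V/def2-TZVP is the value at B3LYP-D3(BJ)/def2-SVP less 6.5 kcal/mol, with a margin of 1.8 kcal/mol, that span's farthest reach from its median; the margin tells how well the one level can stand in for the other in this class, not how accurate either is. Worked on this step, -89.1 kcal/mol less 6.5 kcal/mol makes -95.6 kcal/mol, against -94.7 kcal/mol at ωB97M-V/def2-TZVP; the difference, 0.9 kcal/mol, is inside the margin.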